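On seeing the structures, the forecaster thought of a cycloaddition in which the two carbons next to the ring oxygen of the five-membered ring would bond to the two carbons of the other molecule's carbon-carbon double bond. The drawn structures set the frame. Partner A is `Br[c:3]1[cH:6][cH:8][cH:7]o1`, which bears C3, C6, C7 and C8, and partner B is `[CH2:2]=[C:1](Cl)C=O`, which bears C1 and C2. C3 carries the bromine and C7 a hydrogen, and both are joined to the ring oxygen. C2 is a methylene end, and C1 bears the chlorine and the aldehyde group. C3-C2 forms and C7-C1 forms, so a new six-membered carbon ring closes in the product and the former ring oxygen becomes a bridge of one atom across it. In the same step C6-C8 rises to a double bond, and C2-C1, C3-C6 and C7-C8 drop to single bonds.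

The forecaster reasoned that the two new bonds would be unequal at the saddle point. It reasoned that the methylene end would be the reactive end of the double bond, and that its bond to the bromine-bearing carbon should therefore be the one further along. The forecaster expected the other carbon to have the harder approach, since it carries two substituents and is to become quaternary. The bond from that carbon should therefore still be long at the saddle point, in the forecaster's view. The bromine was expected to change the geometry hardly at all, and the forecaster thought that it would only add somewhat to the barrier. The forecaster argued that the oxygen-containing ring should be a reluctant partner and that the product should be only moderately stabilised. It concluded that the transition state would lie in between the two ends of the path. For the barrier, the forecaster assumed that the loss of freedom on joining two molecules in the gas phase would add to the cost.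

The optimised saddle point is exo, with the aldehyde group s-cis to the C2-C1 double bond and the reacting atoms in a ring of six. For the bond at the methylene end the geometry shows a C3-C2 distance of 1.88 Å at the transition state, against a C3-C2 distance of 1.56 Å at the product end of the path. The blind forecast of 2.14 Å for C3-C2 at the transition state is 0.26 Å longer than the calculated value. The bond at the substituted carbon has a C7-C1 distance of 2.56 Å, and the path ends with a C7-C1 distance of 1.58 Å at the product end of the path. On this second distance, the blind forecast of 2.58 Å for C7-C1 at the transition state is 0.02 Å longer than the calculated value and counts as a hit.

How far has each bond come in electronic terms? In what comes next, the bond orders are of Wiberg's kind, in the IAO basis and the charges are IAO charges, at B3LYP-D3(BJ)/def2-SVP. Along the new bonds, C3-C2 has covered 59% of the way to its product bond order at the transition state, while C7-C1 has covered 23% of the way to its product bond order. On average the two forming bonds stand at 41% of their change in bond order. As to where the saddle point lies on the path, the blind forecast that the transition state would be central holds: the transition state is central.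

The energies come next, and their convention is this: barriers are counted from the separated molecules; unless something else is named they are given in free energy (low modes after Grimme, 1 atm), in the gas phase, at M06-2X/def2-TZVP//B3LYP-D3(BJ)/def2-SVP. A split of the electronic barrier into the deformation of each molecule and their mutual interaction is available: the 18.9 kcal/mol of electronic energy to distort partner A, the 12.4 kcal/mol of electronic energy to distort partner B and the electronic interaction energy of -19.0 kcal/mol between them add up to the barrier of 12.3 kcal/mol in electronic energy above the separated molecules at B3LYP-D3(BJ)/def2-SVP in the gas phase. The reaction as a whole has a 5.4 kcal/mol reaction energy in free energy (low modes after Grimme, 1 atm) between the separate, relaxed molecules of the two sides at M06-2X/def2-TZVP//B3LYP-D3(BJ)/def2-SVP in the gas phase. The height of the saddle point depends on the functional and basis set applied to the fixed geometries: with the saddle point and the minima on both sides kept as optimised at B3LYP-D3(BJ)/def2-SVP, the barrier in free energy (low modes after Grimme, 1 atm) above the separated molecules in the gas phase comes to 27.3 kcal/mol at B3LYP-D3(BJ)/def2-SVP, 36.3 kcal/mol at B3LYP/6-31G(d), 29.5 kcal/mol at M06-2X/6-31G(d), 27.0 kcal/mol at PBE0-D3(BJ)/def2-TZVP and 32.7 kcal/mol at M06-2X/def2-TZVP. The blind forecast of 23.5 kcal/mol for the barrier in free energy (low modes after Grimme, 1 atm) above the separated molecules at M06-2X/def2-TZVP//B3LYP-D3(BJ)/def2-SVP in the gas phase lies 9.2 kcal/mol under the calculated value.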